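Read the open-chain molecule `C/[N:8]=[C:3](\C)[C:4](C)=[CH2:6]` from its nitrogen end. N8 bears a methyl group and is doubly bonded to C3. C3 bears a methyl group and is singly bonded to C4. C4 also bears a methyl group and is doubly bonded to C6, a terminal methylene carbon. So the chain N8, C3, C4, C6 holds two double bonds with a single bond between them, and each of its atoms except C6 bears one methyl group.

What has to change to reach `C[N:8]1[CH2:6][C:4](C)=[C:3]1C`? The two chain ends join: C6-N8 forms, and the product as drawn is a ring with four members. C4-C6 drops to a single bond, C3-C4 rises to a double bond, and C3-N8 drops to a single bond. Nothing breaks. At the saddle point the reacting atoms form a ring of four atoms.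

Where were the structures found? The saddle point and the minima on both sides of it were optimised at B3LYP-D3(BJ)/def2-SVP; all further levels are single points on those structures. On the bookkeeping, what follows is electronic energy at B3LYP-D3(BJ)/def2-SVP in the gas phase wherever nothing else is named, with each barrier counted from the minimum at the reactant end of the path.

How high is the climb at the geometry's own level, and where does the path end? For the ring closure the calculation finds a barrier of 43.2 kcal/mol in electronic energy above the minimum at the reactant end of the path at B3LYP-D3(BJ)/def2-SVP in the gas phase. Between the open chain and the closed ring lies a 12.0 kcal/mol reaction energy in electronic energy between the minima at the two ends of the path at B3LYP-D3(BJ)/def2-SVP in the gas phase.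

What does the dispersion term contribute? With that term left out, the result is a barrier of 42.7 kcal/mol in electronic energy above the minimum at the reactant end of the path at B3LYP/def2-SVP//B3LYP-D3(BJ)/def2-SVP in the gas phase, beside an 11.1 kcal/mol reaction energy in electronic energy between the minima at the two ends of the path at B3LYP/def2-SVP//B3LYP-D3(BJ)/def2-SVP in the gas phase. Put as a shift, at B3LYP-D3(BJ)/def2-SVP, in electronic energy, the D3(BJ) dispersion term moves the barrier, counted from the minimum at the reactant end of the path, by 0.4 kcal/mol, which counts as about the same.

What does the next level give on the same structures? The single points yield a barrier of 46.4 kcal/mol in electronic energy above the minimum at the reactant end of the path at M06-2X/def2-TZVP//B3LYP-D3(BJ)/def2-SVP in the gas phase, beside an 11.7 kcal/mol reaction energy in electronic energy between the minima at the two ends of the path at M06-2X/def2-TZVP//B3LYP-D3(BJ)/def2-SVP in the gas phase. Against the geometry's own level, in electronic energy in the gas phase, the change from B3LYP-D3(BJ)/def2-SVP to M06-2X/def2-TZVP//B3LYP-D3(BJ)/def2-SVP raises the barrier, counted from the minimum at the reactant end of the path, by 3.2 kcal/mol.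

And the remaining level? Here the ring closure has a barrier of 45.0 kcal/mol in electronic energy above the minimum at the reactant end of the path at ωB97M-V/def2-TZVP//B3LYP-D3(BJ)/def2-SVP in the gas phase, beside an 11.5 kcal/mol reaction energy in electronic energy between the minima at the two ends of the path at ωB97M-V/def2-TZVP//B3LYP-D3(BJ)/def2-SVP in the gas phase. Set against the starting value, in electronic energy in the gas phase, the change from B3LYP-D3(BJ)/def2-SVP to ωB97M-V/def2-TZVP//B3LYP-D3(BJ)/def2-SVP raises the barrier, counted from the minimum at the reactant end of the path, by 1.8 kcal/mol.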